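`c1ccc([N-:3][N+:8]#[CH:6])cc1.c1ccc([C:7]#[CH:9])nc1>>c1ccc(-[n:3]2[n:8][cH:6][c:7](-c3ccccn3)[cH:9]2)cc1`

`c1ccc([N-:3][N+:8]#[CH:6])cc1.COB(OC)[C:7]#[CH:9]>>COB(OC)[c:7]1[cH:6][n:8][n:3](-c2ccccc2)[cH:9]1`

Taken from left to right as drawn, each of the two reactions is a 1,3-dipolar cycloaddition of a nitrile imine to an alkyne.

The single change between the two structures is the group on C7: a pyridine ring in the 2-pyridyl member, a boron atom carrying two methoxy groups in the dimethoxyboryl member. On the left-hand side of each reaction stand two molecules. One is common to both members: a phenyl group on N3, N3 bonded to N8, and N8 joined by a triple bond to C6, which bears a hydrogen; N3 carries a formal negative charge and N8 a formal positive one. The other is an alkyne with the triple bond C7-C9, a hydrogen on C9 and the varied group on C7. On the right-hand side of each stands one molecule, with a five-membered ring of N3, N8, C6, C7 and C9 and no formal charges. C6-C7 forms and N3-C9 forms, and these two new bonds close the ring. C6-N8 and C7-C9, drawn triple on the left, stand as ring bonds on the right. No connection between two atoms is cut. The varied group sits on C7 on both sides, directly on an atom whose bonds change: on the left on an alkyne carbon, on the right on the ring carbon between C6 and C9. In the 2-pyridyl member C7 is bonded to the pyridine carbon next to the pyridine nitrogen; in the dimethoxyboryl member C7 is bonded to boron.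

Structures are not part of the comparison: reactants and products are those optimised at B3LYP-D3(BJ)/def2-SVP for both levels; both reaction energies are defined alike: the difference between the separate, relaxed molecules of the two sides, with the left-hand side subtracted; which member has the lower, that is the more negative, reaction energy is said only for differences above 1.0 kcal/mol; gas phase and electronic energy are common to the four reaction energies. Taken at B3LYP/def2-SVP, the reaction energy is -105.7 kcal/mol in the 2-pyridyl member's case and -98.9 kcal/mol in the dimethoxyboryl member's; the two differ by 6.8 kcal/mol, with the 2-pyridyl member the lower. For the reaction energy at B3LYP-D3(BJ)/def2-SVP the calculation returns -112.2 kcal/mol for the 2-pyridyl member and -105.5 kcal/mol for the dimethoxyboryl member: the 2-pyridyl member is lower in reaction energy by 6.7 kcal/mol. The difference, the dimethoxyboryl member's reaction energy less the 2-pyridyl member's, is itself a reaction energy: that of a formal exchange, the dimethoxyboryl member's reaction run forwards and the 2-pyridyl member's run backwards. Between B3LYP/def2-SVP and B3LYP-D3(BJ)/def2-SVP the shifts in reaction energy are -6.5 kcal/mol for the 2-pyridyl member, -6.6 kcal/mol for the dimethoxyboryl member; the difference reads +6.8 kcal/mol at B3LYP/def2-SVP and +6.7 kcal/mol at B3LYP-D3(BJ)/def2-SVP and so changes by 0.1 kcal/mol. For 190 counted pairs from 199 reactions of the class, this change of level shifts a reaction energy by 7.4 kcal/mol and the difference within a pair by 0.5 kcal/mol, median sizes; in eight pairs out of ten the difference changes by at most 1.1 kcal/mol; a lower member is named at B3LYP/def2-SVP in 147 pairs; at B3LYP-D3(BJ)/def2-SVP that member stays lower in 132, gives way in none, and the call is too close in 15; this pair is one of the pairs counted for the class. If a further pair from the class is to be judged, estimate the difference at B3LYP-D3(BJ)/def2-SVP by the one at B3LYP/def2-SVP; eight times out of ten the two lie within 1.1 kcal/mol; of the 147 ranked pairs the ranking survives in 132; a difference changes by 0.5 kcal/mol in the median, a reaction energy on its own shifts by 7.4 kcal/mol: at least twice as much; agreement between the two settings is counted; the accuracy of either level is a separate matter. Held against that rule, this pair's difference changes by 0.1 kcal/mol, within the rule's 1.1 kcal/mol; and the 2-pyridyl member keeps the lower reaction energy from B3LYP/def2-SVP to B3LYP-D3(BJ)/def2-SVP.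

How often such an estimate holds was counted on some computed cases of the class; for further cases it may hold less often.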